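Question: for the step `C[C@@H](c1ccccc1)[N@H+:3](CCNC(=O)c1cccc(Cl)c1)[C@:8](C)(Oc1ccccc1)[O-:6].c1ccc[c:7]([nH:1]1)=[O:10]>>c1(ccccc1)O[C@:8]([N:3](CCNC(=O)c1cc(Cl)ccc1)[C@H](c1ccccc1)C)(C)[OH:6].[n:1]1cccc[c:7]1[OH:10]`, how high does the barrier lie, and how far have the two moving protons come at the saddle point?

Seeing the structures, the forecaster thought that the separated charges on nearby atoms would make the reactant very high in energy in the gas phase. It reasoned that neutralising those charges should release far more energy than the pyridone gives up by tautomerising. The forecaster expected the bare alkoxide at O6 to be an extremely strong base and the proton on N3 to be unusually acidic. It argued that both proton transfers should need little reorganisation. The forecaster concluded that any barrier should arise mainly from a ring that would have to tighten and from a pyridone briefly polarised toward its anionic form. The forecaster reasoned that the alkoxide should pull H1 first, since that would be the strongest driving force. H1 at the saddle point should therefore sit largely on O6. H3 would remain shared between N3 and O10, with a longer forming bond to O10.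

As drawn, the step is a proton relay via 2-pyridone which converts a zwitterionic tetrahedral adduct into the neutral form. Behind both energies and geometries stands a neural network potential, OrbMol v2. Gas-phase electronic energy is meant, counted from the starting minimum; at the start of the path the molecules lie together as one complex.

How high, then, is the climb? The calculation gives the step a barrier of 4.8 kcal/mol. The blind guess of 3.0 kcal/mol for the barrier was 1.8 kcal/mol too low. The barrier is counted from a single conformer and arrangement of the partners, and a lower one may exist.

Next come the bonds. GFN2-xTB supplied the bond orders, of Wiberg's kind. As drawn, C8 carries O6, N3, a methyl group and a phenoxy group, and O10 sits on C7 of the pyridone ring. N3 bears the positive formal charge and O6 the negative one. Four bonds to hydrogen change: O6-H1 and H3-O10 form, while N3-H3 and N1-H1 break. The atoms around the two protons show C8-O6 with a bond order of 1.13 in the transition state, N3-C8 with a bond order of 0.82 and O10-C7 with a bond order of 1.39.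

Now H1. In the reactant it stands on N1, with an N1-H1 length of 1.05 Å at the start of the path, and in the products it stands on O6, with O6-H1 at 0.99 Å at the end of the path. Between those pictures lie N1-H1 with a bond order of 0.35 at the saddle and O6-H1 with a bond order of 0.52. The distances to H1 are N1-H1 at 1.36 Å at the transition state and O6-H1 at 1.15 Å in the transition state. The guess of 1.10 Å for O6-H1 ended up 0.05 Å too short.

Turning to H3, the reactant has it on N3, with N3-H3 at 1.04 Å at the path's reactant end, and the products have it on O10, with an H3-O10 separation of 1.00 Å at the path's end. Set between them are N3-H3 with a bond order of 0.72 in the transition state and H3-O10 with a bond order of 0.17. Its distances come to N3-H3 at 1.09 Å in the transition state and H3-O10 at 1.52 Å in the transition structure. The forecast of 1.32 Å for H3-O10 was 0.20 Å too short. The potential stands in for ωB97M-V with def2-TZVPD. The energy of the saddle point was lowered by three tenths of a kcal/mol, to match DFT on steps of this kind. Zero-point energy is missing from the electronic energies, and a hydrogen moves in this step.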